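How high is the barrier when this ruthenium hydride hands its hydrogens to the ketone? The answer begins with the drawing: `CC(C)N1C(n2cncn2)=Nc2ccccc2[C@H]1C[C:5](C)=[O:4].[RuH:3]1<-2<-3<-4<-5<-6(<-[c]7(C)[cH]2[cH]3[c]6([cH]5[cH]47)C(C)C)<-[NH2:6]CC[N]1S(c1ccc(C)cc1)(=O)=O>>CC(C)N1C(n2cncn2)=Nc2ccccc2[C@H]1C[C@H:5](C)[OH:4].[Ru:3]<-1<-2<-3<-4<-56(<-[cH]7[cH]5[c]4([cH]3[cH]2[c]17C(C)C)C)[NH:6]CC[N]6S(=O)(c1ccc(cc1)C)=O`. As drawn, the step is a transfer of two hydrogens, one from ruthenium and one from nitrogen, to a carbonyl group. In the drawing C5-H3 and O4-H6 form, and Ru3-H3 and N6-H6 break. Both energies and geometries stem from a neural network potential, OrbMol v2. The ligands of Ru3 at the start include cymene and a tosylated ethylenediamine. Ru3 also carries H3, and N6, which is bonded to Ru3, carries H6. The ketone carbon C5 bears a methyl group and a chain ending in a fused nitrogen ring system. The two molecules lie together as a single complex at the start and at the end.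

The forecaster saw the drawing, the kind of step, the method and a note on the starting form, and no number. The forecaster reasoned that the electron-rich arene cap kept the hydride H3 nucleophilic, while the tosyl group on the amide nitrogen made the N6-H6 proton fairly acidic. It judged that this pair suited a polar carbonyl and expected a concerted but asynchronous outer-sphere passage, with H3 moving to C5 first and H6 staying mostly on N6 until after the saddle point. It reasoned that C5, an unconjugated methyl ketone carbon, was electrophilic, though its bulky branch limited the approach slightly. It expected a hydrogen-bonded encounter complex at the start, which added to the barrier, and it reasoned that the N6-H6 contact to O4 neutralised the growing alkoxide character, which led it to commit to a low barrier. It judged the step mildly uphill, as the bonds lost and gained roughly offset each other and the unsaturated metal amide carried a cost, even with the new alcohol still attached to N6. It also expected a somewhat early hydride transfer, with the Ru3-H3 bond only stretched and H3 still far from C5.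

OrbMol v2 was fitted to ωB97M-V/def2-TZVPD; a small network trained at that level on like steps corrected the electronic energies. Zero-point energy is missing from the electronic energies, while a hydrogen moves in this step. Counting starts at the starting minimum, with gas-phase electronic energy. The path crosses a saddle point 15.8 kcal/mol above the start. One conformer and arrangement of the partners was followed, and a lower one is not ruled out. The second minimum sits 6.1 kcal/mol above the first. The forecast of 8.0 kcal/mol for the barrier ended up 7.8 kcal/mol too low. For the end minus the start the guess was 4.0 kcal/mol, 2.1 kcal/mol too low.

The geometry of the passage comes next. At the saddle point the hydride lies nearer to carbon than to the metal but still bridges both, and the proton is on the move. C5-H3 is 1.21 Å in the transition structure; for C5-H3 in the transition structure the guess stood at 1.60 Å, 0.39 Å too long. Ru3-H3 is 1.94 Å at the saddle; the forecast of 1.72 Å for Ru3-H3 at the transition state was 0.22 Å too short. At the transition state O4-H6 reads 1.33 Å, and N6-H6 is 1.17 Å at the transition state. O4-C5 is 1.34 Å in the transition state, and Ru3-N6 is 2.09 Å in the transition state. The angle Ru3-H3-C5 is 154° at the saddle, and at the saddle point the angle N6-H6-O4 comes to 166°. The path runs through to the alcohol, and it is less sure that no ion pair, with the hydride alone moved, lies on the way behind a saddle point of its own. Bond lengths at the start and the end are left out, as too few were checked.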